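Which way round does `CC(=O)[CH:2]=[N+:1]=[N-:6]` add to `[CH:7]#[C:4]c1ccccn1`?

Start with what the two paths share, and then look at where they part. The starting structures are the same on both paths. In the molecule with the carbonyl group, C2 carries that group and one hydrogen, N1 stands in the middle of the chain, and N6 is the other end of it. In the molecule with the pyridine ring, C4 and C7 are the two carbons of the triple bond: C4 carries the ring and C7 carries a hydrogen. Both ends of the chain must bind to the triple bond, and there are two ways of doing that.

Here is one way, as drawn: `CC(=O)[CH:2]=[N+:1]=[N-:6].c1ccc([C:4]#[CH:7])nc1>>CC(=O)[C@H:2]1[N:1]=[N:6][CH:7]=[C:4]1c1ccccn1`. Two bonds form, C2-C4 and N6-C7. The carbon bearing the pyridine ring ends up bound to carbon, which gives this route its name, the substituted carbon at carbon path, and its product is `CC(=O)[C@H]1N=NC=C1c1ccccn1`. The other way is `CC(=O)[CH:2]=[N+:1]=[N-:6].c1ccc([C:4]#[CH:7])nc1>>CC(=O)[C@H:2]1[N:1]=[N:6][C:4](c2ccccn2)=[CH:7]1`. Again two bonds form, but now they are C2-C7 and N6-C4. Here the carbon bearing the pyridine ring ends up bound to nitrogen: this is the substituted carbon at nitrogen path, with the product `CC(=O)[C@@H:2]1[CH:7]=[C:4](c2ccccn2)[N:6]=[N:1]1`. Each product holds a ring of five atoms, made of C2, N1, N6, C4 and C7. On both paths C2-N1 drops to a single bond, and the triple bond of the drawing is a double bond in the product.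

The whole fork is one swap of partners: does C2 meet C4 or C7? That leaves three questions open. How far apart are the reacting atoms at each transition state? How high is each barrier? And what tells the two saddle points apart?

Take the geometry to begin with. Both transition states have the reacting atoms in a ring of five atoms, and both are s-trans: the oxygen of the non-reacting carbonyl group lies on the side of its bond to C2 away from the double bond C2-N1. A word on terms for what comes next: charges are IAO charges and bond orders are Wiberg bond orders in the IAO basis, at B3LYP-D3(BJ)/def2-SVP. The optimised structure of one saddle point has 2.22 Å for C2-C4 and 2.21 Å for N6-C7 at the transition state of the substituted carbon at carbon path. Its rival has 2.11 Å for C2-C7 and 2.38 Å for N6-C4 at the transition state of the substituted carbon at nitrogen path. How far have the two paths come at these points? The transition state is early in both paths.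

Now the climb to those saddle points. Unless something else is named, barriers are counted from the separated molecules and given in electronic energy, in the gas phase, at ωB97M-V/def2-TZVP//B3LYP-D3(BJ)/def2-SVP. Set side by side, the barrier in electronic energy above the separated molecules at ωB97M-V/def2-TZVP//B3LYP-D3(BJ)/def2-SVP in the gas phase on the substituted carbon at carbon path, 16.6 kcal/mol, and that on the substituted carbon at nitrogen path, 16.5 kcal/mol, are about the same. Put as a gap, the barrier in electronic energy above the separated molecules at ωB97M-V/def2-TZVP//B3LYP-D3(BJ)/def2-SVP in the gas phase of the substituted carbon at nitrogen path and that of the substituted carbon at carbon path lie 0.1 kcal/mol apart, which counts as about the same. The substituted carbon at nitrogen path and the substituted carbon at carbon path lie too close to name a winner.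

And at the products? The reaction energy in electronic energy between the separate, relaxed molecules of the two sides at ωB97M-V/def2-TZVP//B3LYP-D3(BJ)/def2-SVP in the gas phase on the substituted carbon at carbon path, -52.5 kcal/mol, and that on the substituted carbon at nitrogen path, -53.0 kcal/mol, are about the same.

What, then, can be compared at the saddle points themselves? The two paths are about the same in the charge on C2 and the charge on N6, all at the transition state. The two carbons of the former triple bond are the next atoms to look at. One saddle point has a charge of -0.06 e on C4 at the transition state of the substituted carbon at carbon path and a charge of -0.23 e on C7. The other has a charge of -0.21 e on C7 at the transition state of the substituted carbon at nitrogen path and a charge of -0.06 e on C4.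

For a second look at the climb, the barrier in electronic energy above the separated molecules at B3LYP-D3(BJ)/def2-SVP in the gas phase on the substituted carbon at carbon path, 12.4 kcal/mol, and that on the substituted carbon at nitrogen path, 12.8 kcal/mol, are about the same.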